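`Brc1ccc([C:4]2=[CH:3][C@@H:2]3O[C@H:5]2[CH:6]=[CH:7]3)cc1`

Notes to self, reading the drawing first. C4 carries a bromophenyl ring, with the bromine para to the attachment, and is double-bonded to C3, which has one hydrogen. C3 is tied to the bridgehead C2 and C4 to the bridgehead C5. An oxygen bridges C2 and C5, and the second bridge between them is the double bond of C6 and C7, with C7 on C2 and C6 on C5.

The step as drawn: `Brc1ccc([C:4]2=[CH:3][C@@H:2]3O[C@H:5]2[CH:6]=[CH:7]3)cc1>>Brc1ccc([C:4]#[CH:3])cc1.o1[cH:2][cH:7][cH:6][cH:5]1`.

The step drawn here, read from left to right, is a retro-Diels-Alder loss of an alkyne from a 7-oxanorbornadiene to a furan.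

Two bonds break, C2-C3 and C5-C4. C3 and C4 leave with the aryl ring as the alkyne `C#Cc1ccc(Br)cc1`, and the oxygen with C2, C7, C6 and C5 ends up as furan, `c1ccoc1`.

From these structures one would expect the gain of a furan ring and of a new pi bond in the alkyne to be weighed against the two sigma bonds lost. The forecaster reasoned that a furan adduct should sit in a shallow well. The forecaster expected the bromoaryl group on C4 to lower the barrier slightly. The forecaster judged that the fragmentation should stay uphill in electronic energy, since forming two sigma bonds should outweigh what furan gives up. It expected a concerted transition state and a product pair above the reactant.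

Now for the height of the saddle point, which needs a convention first. The level is ωB97M-V/def2-TZVP//B3LYP-D3(BJ)/def2-SVP in the gas phase and the energies are given in electronic energy, unless something else is named; a barrier is counted from the reactant at its lowest located minimum. The bare climb comes out as a barrier of 41.8 kcal/mol in electronic energy above the reactant at its lowest located minimum at ωB97M-V/def2-TZVP//B3LYP-D3(BJ)/def2-SVP in the gas phase. On that height, the blind forecast of 35.0 kcal/mol for the barrier in electronic energy above the reactant at its lowest located minimum at ωB97M-V/def2-TZVP//B3LYP-D3(BJ)/def2-SVP in the gas phase was 6.8 kcal/mol too low.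

Next, the kinds of energy. Zero-point energy is the vibrational energy that a molecule keeps even at absolute zero. With that term in, the step has a barrier of 38.9 kcal/mol in electronic energy with zero-point energy above the reactant at its lowest located minimum at ωB97M-V/def2-TZVP//B3LYP-D3(BJ)/def2-SVP in the gas phase. Enthalpy comes next, with a barrier of 39.6 kcal/mol in enthalpy above the reactant at its lowest located minimum at ωB97M-V/def2-TZVP//B3LYP-D3(BJ)/def2-SVP in the gas phase. The harmonic treatment of free energy gives a barrier of 37.6 kcal/mol in free energy (harmonic, 1 atm) above the reactant at its lowest located minimum at ωB97M-V/def2-TZVP//B3LYP-D3(BJ)/def2-SVP in the gas phase. Treating the low modes after Grimme brings a barrier of 38.1 kcal/mol in free energy (low modes after Grimme, 1 atm) above the reactant at its lowest located minimum at ωB97M-V/def2-TZVP//B3LYP-D3(BJ)/def2-SVP in the gas phase. The other standard state has a barrier of 37.6 kcal/mol in free energy (harmonic, 1 M) above the reactant at its lowest located minimum at ωB97M-V/def2-TZVP//B3LYP-D3(BJ)/def2-SVP in the gas phase. Its Grimme counterpart is a barrier of 38.1 kcal/mol in free energy (low modes after Grimme, 1 M) above the reactant at its lowest located minimum at ωB97M-V/def2-TZVP//B3LYP-D3(BJ)/def2-SVP in the gas phase.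

Then the level of theory, on unchanged geometries. With the saddle point and the minima on both sides kept as optimised at B3LYP-D3(BJ)/def2-SVP, the barrier in electronic energy above the reactant at its lowest located minimum in the gas phase comes to 35.2 kcal/mol at B3LYP-D3(BJ)/def2-SVP, 35.8 kcal/mol at B3LYP/6-31G(d), 36.3 kcal/mol at B3LYP-D3(BJ)/6-31G(d) and 41.8 kcal/mol at ωB97M-V/def2-TZVP. Against the geometry's own level, going from B3LYP-D3(BJ)/def2-SVP to B3LYP/6-31G(d)//B3LYP-D3(BJ)/def2-SVP, in electronic energy in the gas phase, moves the barrier, counted from the reactant at its lowest located minimum, by 0.6 kcal/mol, which counts as about the same. For the dispersion-corrected variant on the same basis, going from B3LYP-D3(BJ)/def2-SVP to B3LYP-D3(BJ)/6-31G(d)//B3LYP-D3(BJ)/def2-SVP, in electronic energy in the gas phase, raises the barrier, counted from the reactant at its lowest located minimum, by 1.1 kcal/mol.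

Last, where the step leads. The path has a reaction energy of 9.3 kcal/mol in electronic energy between the minima at the two ends of the path at ωB97M-V/def2-TZVP//B3LYP-D3(BJ)/def2-SVP in the gas phase. The geometry's own level has a reaction energy of 6.1 kcal/mol in electronic energy between the minima at the two ends of the path at B3LYP-D3(BJ)/def2-SVP in the gas phase. The two sides have a reaction energy of 14.1 kcal/mol in electronic energy between the separate, relaxed molecules of the two sides at ωB97M-V/def2-TZVP//B3LYP-D3(BJ)/def2-SVP in the gas phase. The blind forecast of 10.0 kcal/mol for the reaction energy in electronic energy between the separate, relaxed molecules of the two sides at ωB97M-V/def2-TZVP//B3LYP-D3(BJ)/def2-SVP in the gas phase was 4.1 kcal/mol too low.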